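Across `C[c:3]1[n:5][n:2][n:8](-c2ccc(-c3cccnc3)cc2)[n:1]1>>C[C:3]#[N+:1][N-:8]c1ccc(-c2cccnc2)cc1.[N:5]#[N:2]`, two bonds have to be broken, C3-N5 and N8-N2, and none has to be made from scratch. The other two changes are between atoms already joined: C3-N1 and N2-N5 are ring bonds in the reactant and are drawn as triple bonds on the product side.

Start with the reactant, `C[c:3]1[n:5][n:2][n:8](-c2ccc(-c3cccnc3)cc2)[n:1]1`. It is a tetrazole, a five-membered ring of one carbon and four nitrogens. Going round the ring from C3, the atoms run N5, N2, N8, N1 and back to C3. C3 carries the methyl group. N8 carries the aryl group, a six-membered carbon ring with a second six-membered ring, this one holding a nitrogen, at its para position.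

Cut C3-N5 and N8-N2 and the ring opens into two fragments. One is `[N:5]#[N:2]`, the nitrogens N5 and N2 joined by a triple bond. The other is `C[C:3]#[N+:1][N-:8]c1ccc(-c2cccnc2)cc1`, a nitrile imine, whose chain runs from the methyl group through C3 and N1 to N8. As drawn, N1 bears a formal plus charge and N8 a formal minus charge. So one molecule gives two, neither product contains the ring, and every ring atom has a bond that changes. What does it cost to take this ring apart?

No structure was relaxed in a solvent: each number there rests on single points at the gas-phase geometries and is set against the gas phase; energies are electronic, at B3LYP-D3(BJ)/def2-SVP, the barrier counted from the minimum at the reactant end of the path; 0.5 kcal/mol or less counts as about the same.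

For this ring cleavage the calculation gives a barrier of 38.6 kcal/mol in the gas phase.

In the conductor-like model acetonitrile raises the barrier by 0.9 kcal/mol and toluene raises it by 0.6 kcal/mol.

C3 keeps its methyl group from one end of the step to the other.

In SMD acetonitrile raises the barrier by 1.7 kcal/mol and toluene raises it by 1.3 kcal/mol.

N8 keeps its aryl group across the step as well.

Between the conductor-like model and SMD the barrier differs most for acetonitrile: by 0.8 kcal/mol, SMD's being the higher.

Charges are IAO charges.

The labelled atoms are C3, N5, N2, N8 and N1, the atoms of the tetrazole ring as drawn, and at them C3-N5 and N8-N2 break, and C3-N1 and N2-N5 end as triple bonds as drawn.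

At the transition state the labelled atoms bear 0.50 e less charge, signs aside, than at the reactant end of the path.

Of every 100 steps computed alike whose labelled atoms bear over 0.10 e less charge, signs aside, at the transition state, acetonitrile in the conductor-like model lowers the barrier in 31, leaves it about the same in 35 and raises it in 34: this step is one of the 34 with the higher barrier; in SMD acetonitrile raises this step's barrier.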